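Where does the transition state lie in `C[CH3:8].O=[C:3](O)[OH:2]>>C[CH2:8][C:3](=O)O.[OH2:2]`, and do the bonds change together or one after the other?

Let us begin with what the drawing tells us, before any calculation. In `C[CH3:8]`, C8 carries a methyl group, two further hydrogens and H8. In `O=[C:3](O)[OH:2]`, C3 carries a doubly bonded oxygen, one hydroxyl group and a second hydroxyl group, the one whose oxygen is O2. Now compare this with the other side of the arrow. In `C[CH2:8][C:3](=O)O`, C8 keeps its methyl group and two hydrogens and is joined to C3, which keeps its doubly bonded oxygen and one hydroxyl group. In `[OH2:2]`, the former H8 is joined to O2. So C8 has taken the place on C3 that O2 held, and H8 has moved from C8 to O2. Two bonds form, C8-C3 and H8-O2. Two bonds break, C8-H8 and C3-O2. The reacting atoms C8, H8, O2 and C3 form a ring of four atoms at the transition state.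

That leaves several things open. How high is the transition state? Where on the path does it lie? In what sequence do the four bonds change? We can take these as the path brings them, and two conventions come in here. Unless something else is named, an energy here is an electronic energy at B3LYP-D3(BJ)/def2-SVP in the gas phase, and a barrier is counted from the complex of the two partners. Also, charges are IAO charges and bond orders are Wiberg bond orders in the IAO basis.

Take a point on the climb and watch the atoms C8, H8, O2 and C3. At 25% of the stretch of the path in which the bonds change the electronic energy at B3LYP-D3(BJ)/def2-SVP in the gas phase is 50.9 kcal/mol above the complex of the two partners, with C8-C3 at 2.25 Å (bond order 0.08), H8-O2 at 1.61 Å (0.06), C8-H8 at 1.09 Å (0.79), C3-O2 at 1.62 Å (0.75).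

Next we go to the top of the climb, the saddle point. The transition state lies at 52% of the stretch of the path in which the bonds change, and judged by how far the bond changes have come, the transition state is central. As for its height, the calculation finds a barrier in electronic energy above the complex of the two partners at B3LYP-D3(BJ)/def2-SVP in the gas phase that comes to 82.7 kcal/mol, next to a barrier in electronic energy above the complex of the two partners at ωB97M-V/def2-TZVP//B3LYP-D3(BJ)/def2-SVP in the gas phase that comes to 85.1 kcal/mol.

Now for the sequence of the bonds. Take the two breaking bonds to begin with. C8-H8 is half changed at 48% of the stretch of the path in which the bonds change, and C3-O2 is half changed at 47% of that stretch. Then turn to the two forming bonds. C8-C3 is half changed at 55% of that stretch, and H8-O2 is half changed at 53% of that stretch. One pair can also be compared directly at the saddle point. At the transition state, C8-C3 is less advanced than C8-H8. As for the profile as a whole, the path runs in one stage.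

Past the top, the same four atoms are the ones to watch, and the two new bonds are worth reading beside the two old ones. At 96% of the stretch of the path in which the bonds change the electronic energy at B3LYP-D3(BJ)/def2-SVP in the gas phase is 31.2 kcal/mol above the complex of the two partners, with C8-C3 at 1.65 Å (bond order 0.90), H8-O2 at 0.97 Å (0.86), C8-H8 at 2.15 Å (0.01), C3-O2 at 2.08 Å (0.12). At 96% of that stretch the path is not yet at its end: the energy there lies 25.5 kcal/mol above the minimum at the product end of the path. The calculation gives a reaction energy in electronic energy between the minima at the two ends of the path at B3LYP-D3(BJ)/def2-SVP in the gas phase that comes to 5.7 kcal/mol.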